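`c1c[cH:3][n:6]cn1`

Three atoms make up the ring in which the bonds change at the saddle point: the carbon C3, its hydrogen H3 and the neighbouring ring nitrogen N6. In the reactant `c1c[cH:3][n:6]cn1` the hydrogen sits on C3, and N6 carries only its two ring bonds. In the product `c1c[c-:3][nH+:6]cn1` the same hydrogen sits on N6. The step is therefore a shift of one hydrogen between two adjacent ring atoms: C3-H3 breaks and N6-H3 forms. As drawn, the product bears a negative formal charge on C3 and a positive formal charge on N6, while the reactant is drawn free of formal charges. The six-membered ring itself keeps all its atoms and all its links.

The saddle point and the minima on both sides of it were optimised at B3LYP-D3(BJ)/def2-SVP in the gas phase; every other level enters as a single point on those geometries. How high is the climb to the three-membered arrangement of C3, H3 and N6? And how does that number move when the functional, the basis set or the dispersion term is exchanged? For the energies one convention applies: barriers are counted from the minimum at the reactant end of the path; unless something else is named they are given in electronic energy, in the gas phase, at B3LYP-D3(BJ)/def2-SVP.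

The calculation gives the barriers as follows: on the geometries optimised at B3LYP-D3(BJ)/def2-SVP, the saddle point's and those of the minima on both sides, the barrier in electronic energy above the minimum at the reactant end of the path in the gas phase comes to 87.6 kcal/mol at B3LYP/def2-SVP, 88.2 kcal/mol at M06-2X/def2-TZVP, 87.9 kcal/mol at ωB97M-V/def2-TZVP and 87.8 kcal/mol at B3LYP-D3(BJ)/def2-SVP.

The reaction energies come next, in the same order of levels. Leaving out the dispersion term, the calculation gives a reaction energy of 42.8 kcal/mol in electronic energy between the minima at the two ends of the path at B3LYP/def2-SVP//B3LYP-D3(BJ)/def2-SVP in the gas phase. The second functional yields a reaction energy of 42.4 kcal/mol in electronic energy between the minima at the two ends of the path at M06-2X/def2-TZVP//B3LYP-D3(BJ)/def2-SVP in the gas phase. The third yields a reaction energy of 41.5 kcal/mol in electronic energy between the minima at the two ends of the path at ωB97M-V/def2-TZVP//B3LYP-D3(BJ)/def2-SVP in the gas phase. The level of the geometries itself gives a reaction energy of 42.8 kcal/mol in electronic energy between the minima at the two ends of the path at B3LYP-D3(BJ)/def2-SVP in the gas phase.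

What remains is the movement of the barrier against the level of the geometries. As for the dispersion term, at B3LYP-D3(BJ)/def2-SVP, in electronic energy, the D3(BJ) dispersion term moves the barrier, counted from the minimum at the reactant end of the path, by 0.2 kcal/mol, which counts as about the same. For the second functional, going from B3LYP-D3(BJ)/def2-SVP to M06-2X/def2-TZVP//B3LYP-D3(BJ)/def2-SVP, in electronic energy in the gas phase, moves the barrier, counted from the minimum at the reactant end of the path, by 0.4 kcal/mol, which counts as about the same. For the third, going from B3LYP-D3(BJ)/def2-SVP to ωB97M-V/def2-TZVP//B3LYP-D3(BJ)/def2-SVP, in electronic energy in the gas phase, moves the barrier, counted from the minimum at the reactant end of the path, by 0.1 kcal/mol, which counts as about the same.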